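What has to be made and broken in `COC(=O)C[C:7]#[C:4][CH2:2][O:5][S@@:1](=O)c1ccccc1>>COC(=O)C[C:7](=[C:4]=[CH2:2])[S@:1](=O)(c1ccccc1)=[O:5]`? C7-S1 has to form, joining the sulfur S1 to the alkyne carbon C7, and C2-O5 has to break, parting the methylene carbon C2 from oxygen. Reading on along the drawing, C4-C2 rises to a double bond and O5-S1 rises to a double bond, while C7-C4, a triple bond in the reactant, stands as a double bond in the product. The step drawn here, read from left to right, is a [2,3] rearrangement of a propargyl sulfinate to an allenyl sulfone. At the transition state the reacting atoms form a ring of five atoms: C7, C4, C2, O5 and S1.

How high does that saddle point stand? Can one number stand for the height once the kind of energy and the starting point of the count are varied? A height needs its terms named. The setting, unless another is named: electronic energy, ωB97M-V/def2-TZVP//B3LYP-D3(BJ)/def2-SVP, the gas phase; a barrier is measured from the reactant at its lowest located minimum. On those terms the calculation finds a 26.5 kcal/mol barrier above the reactant at its lowest located minimum, in electronic energy at ωB97M-V/def2-TZVP//B3LYP-D3(BJ)/def2-SVP in the gas phase.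

What does that figure leave out? Zero-point energy is the vibrational energy that a molecule keeps even at absolute zero. With that term included, the step has a 25.7 kcal/mol barrier above the reactant at its lowest located minimum, in electronic energy with zero-point energy at ωB97M-V/def2-TZVP//B3LYP-D3(BJ)/def2-SVP in the gas phase. What happens with the method used for the geometry? At B3LYP-D3(BJ)/def2-SVP in the gas phase, electronic energy with zero-point energy in place of electronic energy moves the barrier, counted from the reactant at its lowest located minimum, by 0.8 kcal/mol, which counts as about the same.

Enthalpy is the next kind to place: the step shows a 25.0 kcal/mol barrier above the reactant at its lowest located minimum, in enthalpy at ωB97M-V/def2-TZVP//B3LYP-D3(BJ)/def2-SVP in the gas phase. And enthalpy with that same geometry method? At B3LYP-D3(BJ)/def2-SVP in the gas phase, enthalpy in place of electronic energy lowers the barrier, counted from the reactant at its lowest located minimum, by 1.5 kcal/mol.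

What of free energy? The harmonic treatment stands at a 27.5 kcal/mol barrier above the reactant at its lowest located minimum, in free energy (harmonic, 1 atm) at ωB97M-V/def2-TZVP//B3LYP-D3(BJ)/def2-SVP in the gas phase. How much hangs on the low modes? Their treatment after Grimme leaves a 26.7 kcal/mol barrier above the reactant at its lowest located minimum, in free energy (low modes after Grimme, 1 atm) at ωB97M-V/def2-TZVP//B3LYP-D3(BJ)/def2-SVP in the gas phase. The standard state is still open. With it changed, the harmonic treatment comes to a 27.5 kcal/mol barrier above the reactant at its lowest located minimum, in free energy (harmonic, 1 M) at ωB97M-V/def2-TZVP//B3LYP-D3(BJ)/def2-SVP in the gas phase. The low-mode treatment, on the same standard state, arrives at a 26.7 kcal/mol barrier above the reactant at its lowest located minimum, in free energy (low modes after Grimme, 1 M) at ωB97M-V/def2-TZVP//B3LYP-D3(BJ)/def2-SVP in the gas phase.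

One assumption remains: from where does the count start? Every height so far runs from the reactant at its lowest located minimum. The path itself begins at a minimum of its own. The step has a 25.3 kcal/mol barrier above the minimum at the reactant end of the path, in electronic energy at ωB97M-V/def2-TZVP//B3LYP-D3(BJ)/def2-SVP in the gas phase.

Where does the step lead? The step shows a reaction energy of -3.8 kcal/mol between the minima at the two ends of the path, in electronic energy at B3LYP-D3(BJ)/def2-SVP in the gas phase. The step has a reaction energy of -15.6 kcal/mol between the minima at the two ends of the path, in electronic energy at ωB97M-V/def2-TZVP//B3LYP-D3(BJ)/def2-SVP in the gas phase.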